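`FC(F)(F)[C:8]1=[C:3](Cc2ccccc2)[C:10](=[O:1])[C:7](=[O:2])[O:4]1`

In the reactant, a trifluoromethyl group sits on C8 and a benzyl group, a methylene linked to a phenyl ring, sits on C3; C8 and C3 share the ring's carbon-carbon double bond. The labelled reaction is `FC(F)(F)[C:8]1=[C:3](Cc2ccccc2)[C:10](=[O:1])[C:7](=[O:2])[O:4]1>>[O+:2]#[C-:7].FC(F)(F)[C:8](=[O:4])[C:3](Cc1ccccc1)=[C:10]=[O:1]`. As drawn, from left to right, this step is a loss of carbon monoxide from a furan-2,3-dione to an alpha-oxoketene.

The ring of the reactant `[O:2]=[C:7]1[O:4][C:8](C(F)(F)F)=[C:3](Cc2ccccc2)[C:10]1=[O:1]` has five atoms: C8, C3, C10, C7 and O4. O4 is the ring oxygen, bonded to C8 on one side and to C7 on the other. C7 and C10 are neighbouring carbonyl carbons joined by the C7-C10 bond; C7 bears O2 and C10 bears O1. C7 has three neighbours, O2, O4 and C10, and carries no substituent. C10 has O1, C3 and C7 as its neighbours. Two bonds break in this step, O4-C7 and C7-C10, and both end at C7. With these two bonds gone, C7 and O2 leave the ring as `[C-:7]#[O+:2]`, and C7-O2 becomes the triple bond of carbon monoxide. The other four ring atoms open into the chain of `[O:1]=[C:10]=[C:3](Cc1ccccc1)[C:8](=[O:4])C(F)(F)F`. O4-C8 rises to a double bond, and C8 is now a ketone carbon bearing O4, the trifluoromethyl group and C3. C3-C8 drops to a single bond, and C10-C3 rises to a double bond. C3 now bears the benzyl group, C8 and C10, and C10 stands between C3 and O1 as the ketene carbon. The phenyl ring is the one ring left in this product.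

Both barriers are electronic energies in the gas phase, counted from the reactant at its lowest located minimum, on geometries from B3LYP-D3(BJ)/def2-SVP. At B3LYP/def2-SVP this step's barrier is 31.3 kcal/mol, at B3LYP-D3(BJ)/def2-SVP 30.1 kcal/mol: a move by -1.2 kcal/mol. In its class, 219 steps computed alike, the same change comes to -0.5 kcal/mol in the median and to between -1.0 kcal/mol and -0.2 kcal/mol in eight of ten: this step lies under the lower end of that span. A small median move, -0.5 kcal/mol: on a next step of this class computed alike allow for 0.5 kcal/mol around the barrier at B3LYP/def2-SVP with the median added: so near the sum came to the barrier at B3LYP-D3(BJ)/def2-SVP in eight of ten or more of these steps. For this step the sum did not come within the allowance: 30.8 kcal/mol, 0.7 kcal/mol from its barrier at B3LYP-D3(BJ)/def2-SVP.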